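`N#C[C:2]1=[CH:4]C[CH:8]=[CH:3]1.N#C[C:9]#[CH:7]>>N#C[C:2]1=[CH:3][C@@H:8]2C[C@H:4]1[CH:7]=[C:9]2C#N`

`C[C:2]1=[CH:4]C[CH:8]=[CH:3]1.N#C[C:9]#[CH:7]>>C[C:2]1=[CH:3][C@H:8]2C[C@@H:4]1[CH:7]=[C:9]2C#N`

The pair shown is made of two reactions of a single class: from left to right as drawn, a Diels-Alder reaction with an alkyne as the dienophile each time.

The two reactions differ in one group on C2: the cyano member carries a cyano group there, the methyl member a methyl group. The left-hand side of each holds two molecules. One is a five-membered carbon ring with double bonds between C2 and C4 and between C3 and C8, with C2 bonded to C3 and a methylene carbon linking C4 and C8. The other is an alkyne whose triple bond joins C7 and C9, with a cyano group on C9. The right-hand side of each holds one bicyclic molecule, in which the methylene carbon bridges C4 and C8. Two bonds are new there, C4-C7 and C8-C9, and they close a six-membered ring of C2, C3, C8, C9, C7 and C4. No link between two atoms is gone: C4-C2 and C3-C8 drop to single bonds, C2-C3 rises to a double bond, and C7-C9 drops from a triple to a double bond. The changed group stands on C2 on both sides, an atom whose own bonds change. C2 is next to C4, one end of the new bond C4-C7, and takes part in neither new bond itself.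

Which member has the lower, that is the more negative, reaction energy is said only for differences above 1.0 kcal/mol; the same structures, optimised at B3LYP-D3(BJ)/def2-SVP, are used for both kinds of energy, and the harmonic frequencies come from that level; the four reaction energies are computed at B3LYP-D3(BJ)/def2-SVP for the gas phase; either member's reaction energy is a difference between the separate, relaxed molecules of the two sides: right-hand side less left-hand side; in the free energies the temperature is 298.15 K and each molecule is an ideal gas at 1 atm; where two molecules become one, the free motion of two is traded for vibration in one, and the entropy so lost puts the reaction energy in free energy above the electronic one.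

The cyano member's reaction energy in electronic energy amounts to -38.5 kcal/mol, the methyl member's to -39.8 kcal/mol; the difference comes to 1.3 kcal/mol, and the lower value belongs to the methyl member.

In free energy, -21.2 kcal/mol is computed as the reaction energy of the cyano member, -22.9 kcal/mol as that of the methyl member, so that the methyl member lies 1.7 kcal/mol lower.

Subtracting the cyano member's reaction energy from the methyl member's gives the energy of a formal exchange: the methyl member's reaction forwards, the cyano member's backwards.

The shifts from electronic energy to free energy are +17.3 kcal/mol (the cyano member) and +16.9 kcal/mol (the methyl member): the difference goes from -1.3 kcal/mol to -1.7 kcal/mol, a change of 0.4 kcal/mol.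

The count for this class covers 67 pairs built from 89 reactions: the median shift of a reaction energy is 16.5 kcal/mol in size, the median change of a difference 0.4 kcal/mol; eight in ten differences change by 0.6 kcal/mol or less; a lower member is named in electronic energy in 53 pairs; in free energy that member stays lower in 51, gives way in none, and the call is too close in 2; that count includes this pair.

In the case of one more pair from this class, the difference in free energy can be put equal to the one in electronic energy, a rule that is off by 0.6 kcal/mol or less eight times out of ten; the lower member stays the lower in 51 of 53 pairs that can be ranked; single reaction energies are shifted at least twice as much, 16.5 kcal/mol against 0.4 kcal/mol in the median; whether the harmonic treatment is right in itself, these counts do not say.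

This pair's own difference changes by 0.4 kcal/mol between the two settings, within the rule's 0.6 kcal/mol; the ranking is the same both times: the methyl member lies lower in electronic energy and in free energy.

How often such an estimate holds was counted on some computed cases of the class; for further cases it may hold less often.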